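`CCC[C:5](=[C:4]=[O:3])[C:8](C)=[O:7].C[C:10]#[CH:1]>>CCC[c:5]1[c:4](=[O:3])[cH:1][c:10](C)[o:7][c:8]1C`

`CCC[C:5](=[C:4]=[O:3])[C:8](C)=[O:7].CO[C:10]#[CH:1]>>CCC[c:5]1[c:4](=[O:3])[cH:1][c:10](OC)[o:7][c:8]1C`

One class holds both reactions shown: taken from left to right as drawn, either one is a [4+2] cycloaddition of an alpha-oxoketene with an alkyne to a 4H-pyran-4-one.

The methyl member and the methoxy member start from one alpha-oxoketene, `CCC[C:5](=[C:4]=[O:3])[C:8](C)=[O:7]`. In it, C5 carries a propyl chain and is double-bonded to the ketene carbon C4, which is double-bonded to O3. C5 is also bonded to C8, the carbonyl carbon of an acetyl group, whose oxygen is O7. The second molecule on the left-hand side is an alkyne with a triple bond between C10 and C1 and a hydrogen on C1: `C[C:10]#[CH:1]` in the methyl member, `CO[C:10]#[CH:1]` in the methoxy member. The right-hand side is a single molecule, `CCC[c:5]1[c:4](=[O:3])[cH:1][c:10](C)[o:7][c:8]1C` in the methyl member and `CCC[c:5]1[c:4](=[O:3])[cH:1][c:10](OC)[o:7][c:8]1C` in the methoxy member, built on a six-membered ring that holds one oxygen atom. Two bonds form in both reactions, O7-C10 and C4-C1, and they close this ring; no bond breaks. C5-C4 and O7-C8 each drop to a single bond, C8-C5 rises to a double bond, and C10-C1 goes from triple to double. The one group changed is the substituent on C10: a methyl group in the methyl member, a methoxy group, attached through its oxygen, in the methoxy member. On the left-hand side this group sits directly on C10, an atom whose bonds change, at one end of the triple bond. On the right-hand side it sits on that same atom, now a ring carbon bonded to O7 and C1.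

The structures of reactants and products were optimised once, at B3LYP-D3(BJ)/def2-SVP, and both levels use them; a difference of 1.0 kcal/mol or less is too close to call; above that, the lower reaction energy is the more negative or less positive one; what is compared throughout is the electronic reaction energy in the gas phase; one definition serves both members: right-hand side less left-hand side, taken between the separate, relaxed molecules of the two sides. At M06-2X/def2-TZVP the reaction energy of the methyl member is -58.9 kcal/mol and that of the methoxy member -71.6 kcal/mol: the methoxy member is lower in reaction energy by 12.7 kcal/mol. The reaction energies at ωB97M-V/def2-TZVP are -59.6 kcal/mol (the methyl member) and -72.9 kcal/mol (the methoxy member): the methoxy member is lower in reaction energy by 13.3 kcal/mol. The methoxy member's reaction energy less the methyl member's equals the energy of an exchange on paper, in which the methoxy member's reaction runs forwards and the methyl member's backwards. From M06-2X/def2-TZVP to ωB97M-V/def2-TZVP, -0.7 kcal/mol is the shift of the methyl member's reaction energy and -1.3 kcal/mol that of the methoxy member's: the difference goes from -12.7 kcal/mol to -13.3 kcal/mol, a change of 0.6 kcal/mol. For 335 counted pairs from 231 reactions of the class, a pair's difference changes by a median of 0.3 kcal/mol, against 0.5 kcal/mol for a reaction energy alone, both as sizes; in eight pairs out of ten the change is 0.6 kcal/mol or less; ranking is possible at M06-2X/def2-TZVP for 215 pairs: at ωB97M-V/def2-TZVP the ranking comes out the same in 203, opposite in none, too close to call in 12; this pair is one of the pairs counted for the class. In the case of one more pair from this class, take the difference as it stands at M06-2X/def2-TZVP and use that value at ωB97M-V/def2-TZVP: eight pairs out of ten stay within 0.6 kcal/mol; the lower member stays the lower in 203 of 215 pairs that can be ranked; for a single reaction energy the median shift is 0.5 kcal/mol: above a difference's 0.3 kcal/mol, yet under twice that; whether either level is right in itself, these counts do not say. This pair: a change of 0.6 kcal/mol in the difference, within the 0.6 kcal/mol that covers eight pairs in ten; the methoxy member stays the lower member, at M06-2X/def2-TZVP and at ωB97M-V/def2-TZVP.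

How often such an estimate holds was counted on some computed cases of the class; for further cases it may hold less often.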